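What has to be known first is which bonds change in `COC(OC)[C:1](=[CH2:2])[N-:3][N+:8]#[C:9]c1ccccc1>>COC(OC)[C:1]1=[N:3][N:8]=[C:9](c2ccccc2)[CH2:2]1`. C9-C2 forms, joining the carbon that bears the phenyl group to the methylene end. N3-C1 rises to a double bond, and C1-C2 drops to a single bond. C9-N8 is drawn triple on the left and double on the right. No bond is drawn as breaking. The left side carries a negative charge on N3 and a positive charge on N8, and the right side is drawn with no charges. The product is a ring of five atoms, with the phenyl group on C9 and the carbon bearing two methoxy groups on C1.

The step drawn here, read from left to right, is a 1,5-electrocyclisation of an N-vinyl nitrile imine.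

A name puts no price on anything. How high is the saddle point between these two structures? And when someone quotes "the barrier", which number is meant?

A number needs its terms fixed first: barriers are counted from the reactant at its lowest located minimum; unless something else is named they are given in electronic energy, in the gas phase, at ωB97M-V/def2-TZVP//B3LYP-D3(BJ)/def2-SVP. The calculation places the saddle point at a barrier of 13.7 kcal/mol in electronic energy above the reactant at its lowest located minimum at ωB97M-V/def2-TZVP//B3LYP-D3(BJ)/def2-SVP in the gas phase. That is the bare electronic figure, and the next question is what the vibrations do to it. Zero-point vibration brings a barrier of 13.0 kcal/mol in electronic energy with zero-point energy above the reactant at its lowest located minimum at ωB97M-V/def2-TZVP//B3LYP-D3(BJ)/def2-SVP in the gas phase. Thermal terms come next, and the same saddle point carries a barrier of 12.3 kcal/mol in enthalpy above the reactant at its lowest located minimum at ωB97M-V/def2-TZVP//B3LYP-D3(BJ)/def2-SVP in the gas phase.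

The free energy of activation is the difference in free energy between the transition state and the reactant, the quantity that enters a rate expression.

Which free energy, though? With every mode treated as harmonic, the calculation arrives at a barrier of 14.5 kcal/mol in free energy (harmonic, 1 atm) above the reactant at its lowest located minimum at ωB97M-V/def2-TZVP//B3LYP-D3(BJ)/def2-SVP in the gas phase. Does the standard state matter? On the concentration scale the figure is a barrier of 14.5 kcal/mol in free energy (harmonic, 1 M) above the reactant at its lowest located minimum at ωB97M-V/def2-TZVP//B3LYP-D3(BJ)/def2-SVP in the gas phase. What if the low modes are handled differently? With that treatment the saddle point lies at a barrier of 13.9 kcal/mol in free energy (low modes after Grimme, 1 atm) above the reactant at its lowest located minimum at ωB97M-V/def2-TZVP//B3LYP-D3(BJ)/def2-SVP in the gas phase. Both choices at once, the low modes and the concentration scale, leave a barrier of 13.9 kcal/mol in free energy (low modes after Grimme, 1 M) above the reactant at its lowest located minimum at ωB97M-V/def2-TZVP//B3LYP-D3(BJ)/def2-SVP in the gas phase.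

One question remains: where does the step lead?

The step shows a reaction energy of -38.9 kcal/mol in electronic energy between the minima at the two ends of the path at B3LYP-D3(BJ)/def2-SVP in the gas phase.

The same step has a reaction energy of -50.4 kcal/mol in electronic energy between the minima at the two ends of the path at ωB97M-V/def2-TZVP//B3LYP-D3(BJ)/def2-SVP in the gas phase.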